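What are the barrier of the step `CC/[CH:1]=[N+:5](/C)[CH2-:4].COC(=O)C[C:2]#[CH:7]>>CC[C@@H:1]1[N:5](C)[CH2:4][C:2](CC(=O)OC)=[CH:7]1`, the lengths of its two forming bonds at the transition state, and the look of that transition state?

The forecaster thought of the ylide as non-stabilized, since it would carry only an ethyl group on C1 and hydrogens on C4. It reasoned that such a high-lying, electron-rich dipole should donate into the alkyne.

As drawn, from left to right, this step is a 1,3-dipolar cycloaddition of an azomethine ylide to an alkyne. Partner A is `[CH2-:4]/[N+:5](C)=[CH:1]\CC`, which bears C1, C4 and N5, and partner B is `[CH:7]#[C:2]CC(=O)OC`, which bears C2 and C7. In partner A, C1 carries the ethyl group, N5 the methyl group and C4 two hydrogens. In partner B, C7 is the terminal alkyne carbon with its hydrogen, and C2 carries a methylene group that links it to the ester group. Two bonds form, C1-C7 and C4-C2. The drawn product has a five-membered ring of C1, N5, C4, C2 and C7. That ring keeps a double bond between C2 and C7.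

The forecaster judged the alkyne to be essentially unactivated, since the intervening methylene would keep the ester group from conjugating with the triple bond. It expected only a weak withdrawing effect from that group. It expected the climb to exceed that of a conjugated electron-poor partner, but it reasoned that ylides of this kind should react readily even with plain alkynes.

The forecaster argued that the C4 end would be the more carbanion-like one and should engage sooner. It reasoned that the C1-C7 pairing would be the freer one, and it expected the two effects to nearly cancel. The forecaster expected C4-C2 to be marginally the longer forming bond, because of the substituent on C2. It expected both forming bonds to remain long at the transition state and distant from their final single-bond lengths. The forecaster reasoned that a step making two sigma bonds from a pi bond and a dipole should be strongly exergonic, and it concluded that the transition state would be early.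

What follows comes from the calculation. Throughout, unless something else is named, an energy here is a free energy (low modes after Grimme, 1 M) at ωB97X-D/def2-TZVP on geometries from B3LYP-D3(BJ)/def2-SVP in the gas phase and a barrier is counted from the complex of the two partners. Over the whole step the calculation finds a reaction energy that comes to -75.1 kcal/mol between the minima at the two ends of the path, in free energy (low modes after Grimme, 1 M) at ωB97X-D/def2-TZVP//B3LYP-D3(BJ)/def2-SVP in the gas phase. On the way to the product the step has to pass a barrier that comes to 8.6 kcal/mol above the complex of the two partners, in free energy (low modes after Grimme, 1 M) at ωB97X-D/def2-TZVP//B3LYP-D3(BJ)/def2-SVP in the gas phase. The blind forecast of 12.0 kcal/mol for the barrier in free energy (low modes after Grimme, 1 M) above the complex of the two partners at ωB97X-D/def2-TZVP//B3LYP-D3(BJ)/def2-SVP in the gas phase came out 3.4 kcal/mol too high.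

What does it cost to distort the two partners into their shapes at the saddle point? The electronic distortion energy of partner A at B3LYP-D3(BJ)/def2-SVP in the gas phase, 6.9 kcal/mol, and that of partner B, 6.9 kcal/mol, are about the same. Between the distorted partners the calculation records an electronic interaction energy of -17.3 kcal/mol between the two distorted partners at the transition state at B3LYP-D3(BJ)/def2-SVP in the gas phase.

Now the saddle point itself. The optimised structure has a C1-C7 distance of 2.45 Å at the transition state. The forecast of 2.26 Å for C1-C7 came out 0.19 Å too short. The second forming bond comes in with a C4-C2 distance of 2.55 Å. The forecast of 2.32 Å for C4-C2 came out 0.23 Å too short. For scale, the path ends with a C1-C7 distance of 1.51 Å at the product end of the path and a C4-C2 distance of 1.51 Å.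

The frontier orbitals of the separate partners place the HOMO of partner A at -4.1 eV at B3LYP-D3(BJ)/def2-SVP and the HOMO of partner B at -7.3 eV at B3LYP-D3(BJ)/def2-SVP. The gap from the HOMO of partner A to the LUMO of partner B at B3LYP-D3(BJ)/def2-SVP, 4.1 eV, is smaller than the gap from the HOMO of partner B to the LUMO of partner A at B3LYP-D3(BJ)/def2-SVP, 7.3 eV. For the electrons and the bonds at the saddle point, by bond order is meant the Wiberg bond order in the IAO basis, by charge the IAO charge, at B3LYP-D3(BJ)/def2-SVP. Across the two partners, partner A has given up 0.15 e of charge at the transition state, and partner B has taken up 0.15 e of charge at the transition state.

How do the bonds change along the path? Along the path the bonds change in one stage, and along the path C1-C7 and C4-C2 change together. The step has a synchronicity of 0.97 at the transition state. What do the bonds already present look like at that point? The saddle point has a bond order of 1.34 for C1-N5 at the transition state, a bond order of 1.32 for C4-N5 and a bond order of 2.64 for C7-C2. How far have the two forming bonds come? They show a bond order of 0.21 for C1-C7 and a bond order of 0.20 for C4-C2. C1-C7 has covered 20% of the way to its product bond order, and C4-C2 has covered 18% of the way to its product bond order. On average the two forming bonds stand at 19% of their change in bond order. The blind forecast that the transition state would be early holds: the transition state is early.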